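Two small molecules meet in this case, and the drawing comes first: `[CH3:9][OH:4].CC(C)(c1ncco1)[CH:7]=[O:1]>>[CH2:9]=[O:4].CC(C)(c1ncco1)[CH2:7][OH:1]`. In `[CH3:9][OH:4]`, C9 carries O4 and otherwise only hydrogens, H9 among them, and O4 carries H4. In `CC(C)([CH:7]=[O:1])c1ncco1`, C7 is double-bonded to O1, bears one hydrogen, and is joined to a carbon that also holds two methyl groups and a ring. That ring has five atoms, with one nitrogen and one oxygen among them. Comparing the two sides of the drawing, H9 moves from C9 to C7, and H4 moves from O4 to O1. Two bonds form, H9-C7 and H4-O1, and two break, H9-C9 and O4-H4. C9-O4 rises to a double bond, and C7-O1 drops to a single bond. The products are `C=O` and `CC(C)(CO)c1ncco1`. The step drawn here, read from left to right, is an uncatalysed transfer of two hydrogens from an alcohol to a carbonyl group.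

How high does the saddle point of this step stand above the two starting molecules? And once one height is named, what other heights belong to the same saddle point, depending on the kind of energy and the method applied to it? A number needs its convention before it can be read. Unless something else is named, an energy here is an electronic energy at ωB97M-V/def2-TZVP on geometries from B3LYP-D3(BJ)/def2-SVP in the gas phase, and a barrier is counted from the separated molecules. On that convention, the calculation finds a 27.9 kcal/mol barrier in electronic energy above the separated molecules at ωB97M-V/def2-TZVP//B3LYP-D3(BJ)/def2-SVP in the gas phase.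

The saddle point stays the same while the kind of energy is varied. Zero-point energy enters first, and the step shows a 25.8 kcal/mol barrier in electronic energy with zero-point energy above the separated molecules at ωB97M-V/def2-TZVP//B3LYP-D3(BJ)/def2-SVP in the gas phase. The enthalpy of activation is the difference in enthalpy between the saddle point and the starting molecules, thermal energy of motion included. For this saddle point the calculation arrives at a 24.6 kcal/mol barrier in enthalpy above the separated molecules at ωB97M-V/def2-TZVP//B3LYP-D3(BJ)/def2-SVP in the gas phase. Free energy is the next kind, and in its harmonic form the step carries a 38.0 kcal/mol barrier in free energy (harmonic, 1 atm) above the separated molecules at ωB97M-V/def2-TZVP//B3LYP-D3(BJ)/def2-SVP in the gas phase. A different treatment of the low modes brings a 38.3 kcal/mol barrier in free energy (low modes after Grimme, 1 atm) above the separated molecules at ωB97M-V/def2-TZVP//B3LYP-D3(BJ)/def2-SVP in the gas phase. Then comes the standard state. With the harmonic treatment, the other standard state yields a 36.1 kcal/mol barrier in free energy (harmonic, 1 M) above the separated molecules at ωB97M-V/def2-TZVP//B3LYP-D3(BJ)/def2-SVP in the gas phase. With the low-mode treatment, it yields a 36.4 kcal/mol barrier in free energy (low modes after Grimme, 1 M) above the separated molecules at ωB97M-V/def2-TZVP//B3LYP-D3(BJ)/def2-SVP in the gas phase.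

And the level of theory, with the structures left as they are? Keeping the structures of the saddle point and of the minima on both sides as B3LYP-D3(BJ)/def2-SVP gave them, the barrier in electronic energy above the separated molecules in the gas phase is 19.1 kcal/mol at B3LYP-D3(BJ)/def2-SVP, 28.0 kcal/mol at B3LYP/6-31G(d), 27.2 kcal/mol at ωB97X-D/6-311+G(d,p), 27.0 kcal/mol at ωB97X-D/def2-TZVP and 27.9 kcal/mol at ωB97M-V/def2-TZVP. Three of these levels can also be set against the level that produced the geometries. In electronic energy in the gas phase, the change from B3LYP-D3(BJ)/def2-SVP to B3LYP/6-31G(d)//B3LYP-D3(BJ)/def2-SVP raises the barrier, counted from the separated molecules, by 8.9 kcal/mol. Likewise, in electronic energy in the gas phase, the change from B3LYP-D3(BJ)/def2-SVP to ωB97X-D/6-311+G(d,p)//B3LYP-D3(BJ)/def2-SVP raises the barrier, counted from the separated molecules, by 8.1 kcal/mol. Finally, in electronic energy in the gas phase, the change from B3LYP-D3(BJ)/def2-SVP to ωB97X-D/def2-TZVP//B3LYP-D3(BJ)/def2-SVP raises the barrier, counted from the separated molecules, by 7.9 kcal/mol.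

The path ends on the products' side. It has a reaction energy in electronic energy between the minima at the two ends of the path at B3LYP-D3(BJ)/def2-SVP in the gas phase that comes to 5.2 kcal/mol. It also has a reaction energy in electronic energy between the minima at the two ends of the path at ωB97M-V/def2-TZVP//B3LYP-D3(BJ)/def2-SVP in the gas phase that comes to 4.1 kcal/mol.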